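The drawn step is `[c:8]1c(OC[CH:2]=[CH2:5])c(C(C)=O)c(c([C@@H](c2c(O)cc(cc2)O)c2c(c(c(cc2)O)C(=O)C)O)c1)O>>C1Oc2[c:8](cc(c(O)c2C(=O)C)[C@H](c2ccc(c(c2O)C(C)=O)O)c2ccc(O)cc2O)[C@@H:2]1[CH2:5]`. C8 belongs to a benzene ring and carries the unpaired electron. One ring neighbour of C8 bears a hydrogen; the other bears the ether oxygen of an allyl group. From that oxygen a methylene group runs to C2, and C2 is double-bonded to the terminal C5. Further round the ring stand an acetyl group and a hydroxyl group, and the next ring carbon is joined to a central carbon that holds two further benzene rings.

Which bonds have to change? C2-C8 forms, and C5-C2 falls to a single bond. In the product the unpaired electron sits on C5. In kind, the step is a closure of a five-membered ring by an aryl radical on an allyl group.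

What does the alkene bond look like before any of this? The reactant has C5-C2 measuring 1.32 Å at the start of the path.

How far apart are the reacting atoms at the transition state, and what has become of the alkene bond there? The optimised structure has a C2-C8 length of 2.36 Å in the transition structure, with a C5-C2 length of 1.34 Å at the transition state.

And what do these two bonds look like in the new ring system? The calculation gives C2-C8 of length 1.52 Å at the product end, with C5-C2 measuring 1.48 Å at the product end of the path.

What is the barrier? For the energies, numbers mean gas-phase electronic energy, counted from the starting minimum. A neural network potential named OrbMol v2 yielded both geometries and energies. The ring closure has a 1.8 kcal/mol barrier. The path started from a single starting conformer.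

What is the energy balance between reactant and product? The step comes out with a -36.3 kcal/mol reaction energy from the first minimum to the last. The potential approximates ωB97M-V with def2-TZVPD.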